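The methoxy member: `CO[c:7]1o[cH:1][cH:3][cH:2]1.CO/[CH:6]=[CH:5]/C#N>>CO[C@@:7]12O[C@@H:1]([CH:3]=[CH:2]1)[C@H:6](OC)[C@H:5]2C#N`. The methylthio member: `CS[c:7]1o[cH:1][cH:3][cH:2]1.CO/[CH:6]=[CH:5]/C#N>>CO[C@H:6]1[C@H:1]2O[C@:7](SC)([CH:2]=[CH:3]2)[C@@H:5]1C#N`. One class holds both reactions shown: taken from left to right as drawn, either one is a Diels-Alder reaction.

The methoxy member and the methylthio member have the same alkene on the left-hand side, with a methoxy group on C6 and a cyano group on C5. Beside it stands a furan ring, built from C7, C2, C3, C1 and one oxygen, with double bonds between C7 and C2 and between C3 and C1. The right-hand side of each reaction is one bicyclic molecule: a six-membered carbon ring of C7, C2, C3, C1, C6 and C5, with the oxygen bridging C7 and C1. Two bonds are new on the right-hand side: C7-C5 forms and C1-C6 forms. C7-C2, C3-C1 and C5-C6 each drop to a single bond, and C2-C3 rises to a double bond. The one group that is changed stands on C7: a methoxy group in the methoxy member, a methylthio group in the methylthio member. On the left-hand side, C7 is the furan carbon between the oxygen and C2. On the right-hand side, C7 is a bridgehead bonded to the oxygen, C2 and C5. The changed group therefore sits on an atom whose bonds change, on both sides.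

Structures are not part of the comparison: reactants and products are those optimised at B3LYP-D3(BJ)/def2-SVP for both levels; a reaction energy is, for both members, the difference between the separate, relaxed molecules of the two sides, left-hand side subtracted from right-hand side; which member has the lower, that is the more negative, reaction energy is said only for differences above 1.0 kcal/mol; only the level changes; the reaction energies stay electronic and in the gas phase. At M06-2X/def2-TZVP the reaction energy of the methoxy member is -6.9 kcal/mol and that of the methylthio member -4.5 kcal/mol; the difference comes to 2.4 kcal/mol, and the lower value belongs to the methoxy member. The reaction energies at ωB97M-V/def2-TZVP are -11.7 kcal/mol (the methoxy member) and -9.5 kcal/mol (the methylthio member), so that the methoxy member lies 2.2 kcal/mol lower. The difference, the methylthio member's reaction energy less the methoxy member's, is itself a reaction energy: that of a formal exchange, the methylthio member's reaction run forwards and the methoxy member's run backwards. From M06-2X/def2-TZVP to ωB97M-V/def2-TZVP, -4.8 kcal/mol is the shift of the methoxy member's reaction energy and -5.0 kcal/mol that of the methylthio member's; the difference between the two changes by 0.2 kcal/mol, from +2.4 kcal/mol to +2.2 kcal/mol. The count for this class covers 3,579 pairs built from 3,823 reactions: signs aside, the median is 2.6 kcal/mol for a reaction energy's shift and 0.2 kcal/mol for a difference's change, and 0.4 kcal/mol bounds the change in eight pairs out of ten; ranking is possible at M06-2X/def2-TZVP for 2,149 pairs: at ωB97M-V/def2-TZVP the ranking comes out the same in 2,058, opposite in none, too close to call in 91; this pair was itself counted. If the pair is a new one of this class, the difference at ωB97M-V/def2-TZVP can be put equal to the one at M06-2X/def2-TZVP, a rule that is off by 0.4 kcal/mol or less eight times out of ten; the ranking is kept in 2,058 of 2,149 ranked pairs; the 0.2 kcal/mol of a difference compares with 2.6 kcal/mol for a reaction energy on its own: at least double; the accuracy of either level is not what these counts test. The rule, applied to this pair, misses by 0.2 kcal/mol, within the 0.4 kcal/mol allowed; the ranking is the same both times: the methoxy member lies lower at M06-2X/def2-TZVP and at ωB97M-V/def2-TZVP.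

How often such an estimate holds was counted on some computed cases of the class; for further cases it may hold less often.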